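`C=CC[N:6]=[N+:4]=[N-:7].COC(=O)OC[C:8]#[CH:3]>>C=CC[n:6]1[n:4][n:7][c:8](COC(=O)OC)[cH:3]1`

`C=CC[N:6]=[N+:4]=[N-:7].COCC[C:8]#[CH:3]>>C=CC[n:6]1[n:4][n:7][c:8](CCOC)[cH:3]1`

One class holds both reactions shown: taken from left to right as drawn, either one is a 1,3-dipolar cycloaddition of an azide to an alkyne.

Both reactions start from the same allyl azide, a chain of three nitrogens, N6, N4 and N7, with the allyl group on N6. Its partner on the left-hand side is in each case a terminal alkyne, with hydrogen on the end carbon C3 and a side chain on the inner carbon C8. On the right-hand side the two molecules have become one, a triazole: a five-membered ring of N6, N4, N7, C8 and C3. Two new bonds form, N6-C3 and N7-C8. Gone are the triple bond between C3 and C8 and the azide's double bond N4-N6; both pairs of atoms remain joined as neighbours in the ring. The one change from reaction to reaction is a group on the side chain. In the methoxycarbonyloxy member, the methylene attached to C8 carries the methoxycarbonyloxy group; in the methoxymethyl member, that methylene carries the methoxymethyl group. On both sides of each reaction, one methylene lies between the changed group and C8, so the group sits on no atom whose bonds change, but on a neighbour of one.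

Only the kind of energy changes; level and medium stay B3LYP-D3(BJ)/def2-SVP and the gas phase; both reaction energies are defined alike: the difference between the separate, relaxed molecules of the two sides, with the left-hand side subtracted; neither kind of energy has structures of its own: structures and harmonic frequencies are those of B3LYP-D3(BJ)/def2-SVP; which member has the lower, that is the more negative, reaction energy is said only for differences above 1.0 kcal/mol; the conditions behind a free energy are an ideal gas at 1 atm for each molecule, and 298.15 K; both reactions join two molecules into one; the entropy lost with the free motion of two molecules enters only the free energy, with a plus sign.

In electronic energy, -79.7 kcal/mol is computed as the reaction energy of the methoxycarbonyloxy member, -76.7 kcal/mol as that of the methoxymethyl member; the methoxycarbonyloxy member's reaction energy is the lower of the two, by 3.0 kcal/mol.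

The methoxycarbonyloxy member has a reaction energy of -60.9 kcal/mol in free energy, the methoxymethyl member one of -58.3 kcal/mol; the methoxycarbonyloxy member's reaction energy is the lower of the two, by 2.6 kcal/mol.

The difference, the methoxymethyl member's reaction energy less the methoxycarbonyloxy member's, is itself a reaction energy: that of a formal exchange, the methoxymethyl member's reaction run forwards and the methoxycarbonyloxy member's run backwards.

From electronic energy to free energy, +18.8 kcal/mol is the shift of the methoxycarbonyloxy member's reaction energy and +18.4 kcal/mol that of the methoxymethyl member's; that takes the difference from +3.0 kcal/mol to +2.6 kcal/mol: a change of 0.4 kcal/mol.

Within the class (420 counted pairs from 327 reactions), the median sizes are 18.2 kcal/mol for the shift of a reaction energy and 0.4 kcal/mol for the change of a difference; in eight pairs out of ten the change stays at 0.8 kcal/mol or less; ranking is possible in electronic energy for 264 pairs: in free energy the ranking comes out the same in 225, opposite in none, too close to call in 39; that count includes this pair.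

In the case of one more pair from this class, the difference in free energy can be put equal to the one in electronic energy, a rule that is off by 0.8 kcal/mol or less eight times out of ten; in 225 of the 264 ranked pairs the lower member stays the same; single reaction energies are shifted at least twice as much, 18.2 kcal/mol against 0.4 kcal/mol in the median; the counts compare one setting with the other and give no verdict on the harmonic treatment.

Carried over unchanged, this pair's difference would be off by 0.4 kcal/mol, within the 0.8 kcal/mol allowed; the methoxycarbonyloxy member stays the lower member, in electronic energy and in free energy.

How often such an estimate holds was counted on some computed cases of the class; for further cases it may hold less often.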